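I start with the molecule as drawn, `C=[CH:8][NH:5][CH:3](C)[NH:2]N`. C3 carries a methyl group, a hydrogen and two nitrogens, N5 and N2. N5 is a secondary amine nitrogen, and its other partner is C8, the inner carbon of a vinyl group. N2 also bears one hydrogen, and it is tied to a terminal amino group. So C3 sits between an enamine nitrogen and a hydrazine nitrogen.

Now the products, `[H]/[N:5]=[CH:3]\C` and `C=[CH:8][NH:2]N`. I compare atom by atom. The vinyl carbon C8 ends up on N2, so N2-C8 forms. C8 leaves its old nitrogen, so N5-C8 breaks. The hydrazine nitrogen leaves the central carbon, so C3-N2 breaks. What remains of the middle is an imine, so C3-N5 rises to a double bond. I trace the reacting atoms: C8, N5, C3, N2, and back to C8. That is a ring of four atoms at the transition state. The vinyl group is handed from one nitrogen to the other, and the molecule splits in two.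

I write down what is open. How high is the climb? Where on the path does the transition state lie? Do the three bonds that form or break change together, or one after the other?

Conventions come next. For every bond order below, charges are IAO charges and bond orders are Wiberg bond orders in the IAO basis. For the energies, the level is B3LYP-D3(BJ)/def2-SVP in the gas phase and the energies are given in electronic energy, unless something else is named; a barrier is counted from the minimum at the reactant end of the path.

I walk the path from the reactant end. What I look at is the distance between N2 and C8, and whether the two old bonds still hold. The calculation finds that at 25% of the stretch of the path in which the bonds change the electronic energy at B3LYP-D3(BJ)/def2-SVP in the gas phase is 49.3 kcal/mol above the minimum at the reactant end of the path, with N2-C8 at 1.89 Å (bond order 0.31), N5-C8 at 1.53 Å (0.94), C3-N2 at 1.46 Å (0.97).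

Next I want the top. Where is it? In the computed path the transition state comes at 51% of the stretch of the path in which the bonds change. By the measure of the bonds themselves, judged by how far the bond changes have come, the transition state is central.

How high is that top? The path's own level gives a barrier of 72.2 kcal/mol in electronic energy above the minimum at the reactant end of the path at B3LYP-D3(BJ)/def2-SVP in the gas phase. A single-point energy on the same geometries yields a barrier of 69.8 kcal/mol in electronic energy above the minimum at the reactant end of the path at ωB97M-V/def2-TZVP//B3LYP-D3(BJ)/def2-SVP in the gas phase.

Now the sequence. I take the new bond and the bond from C3 to the hydrazine nitrogen as a pair. The computed bond orders say that along the path C3-N2 lags behind N2-C8. I take the two breaking bonds as a second pair. Here along the path N5-C8 changes before C3-N2. Does the path pause anywhere between these changes? As to its shape, the path runs in one stage.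

One place is left, the product end. What I look at there is the separation of the two fragments: how close C8 now stands to N2, and what is left between C3 and N2 and between N5 and C8. Near the end of the stretch, at 99% of the stretch of the path in which the bonds change the electronic energy at B3LYP-D3(BJ)/def2-SVP in the gas phase is 29.5 kcal/mol above the minimum at the reactant end of the path, with N2-C8 at 1.40 Å (bond order 1.09), N5-C8 at 2.73 Å (0.00), C3-N2 at 2.26 Å (0.09).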